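`[CH:4]#[N+:7][NH-:6].CCN(C)[C:8]#[N:9]`

Start with the ring of five atoms in which the bonds change: C4, N7, N6, C8 and N9, in that order around the ring. Here is the whole step as drawn, so that you can trace each of them: `[CH:4]#[N+:7][NH-:6].CCN(C)[C:8]#[N:9]>>CCN(C)[c:8]1[nH:6][n:7][cH:4][n:9]1`. As drawn, from left to right, this step is a 1,3-dipolar cycloaddition of a nitrile imine to a nitrile.

Now read the left-hand side with me. In `[CH:4]#[N+:7][NH-:6]`, C4 carries one hydrogen and is triply bonded to N7. N7 carries the formal plus charge and is joined to N6, which carries one hydrogen and the formal minus charge. In `CCN(C)[C:8]#[N:9]`, C8 is triply bonded to N9 and singly bonded to a nitrogen that bears an ethyl group and a methyl group. That nitrogen stands outside the ring of five atoms. Three of the ring atoms, C4, N7 and N6, come from the left-hand partner, and two, C8 and N9, come from the right-hand one.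

Turn to the right-hand side: `CCN(C)[c:8]1[nH:6][n:7][cH:4][n:9]1`. The drawn molecule holds a ring of five atoms, two carbons and three nitrogens. Can you find each label there? N9 stands between C4 and C8, and N6 stands between N7 and C8. N6 still carries its hydrogen, and so does C4. Two bonds form: C4-N9 closes one side of the ring, and N6-C8 closes the other.

You need two conventions from here on. By bond order is meant the Wiberg bond order in the IAO basis, by charge the IAO charge. Unless something else is named, an energy here is an electronic energy at B3LYP-D3(BJ)/def2-SVP in the gas phase, and a barrier is counted from the complex of the two partners.

Where on the path does the transition state lie? The transition state comes at 18% of the stretch of the path in which the bonds change. Keep your eye on C4 and N9, and on N6 and C8. 18% into the stretch of the path in which the bonds change, the electronic energy at B3LYP-D3(BJ)/def2-SVP in the gas phase stands at 13.8 kcal/mol above the complex of the two partners; C4-N9 is 1.94 Å long (bond order 0.38), N6-C8 is 2.77 Å long (0.08). Which of the two new bonds has come further at the transition state? At the transition state, N6-C8 is less advanced than C4-N9.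

How high is the climb? The calculation gives a barrier in electronic energy above the complex of the two partners at B3LYP-D3(BJ)/def2-SVP in the gas phase that comes to 13.8 kcal/mol. Beside it stands a barrier in electronic energy above the complex of the two partners at ωB97M-V/def2-TZVP//B3LYP-D3(BJ)/def2-SVP in the gas phase that comes to 14.3 kcal/mol. The path runs in two stages through a single transition state, with no minimum between them.

Do the two new bonds change together or one after the other? Along the path C4-N9 changes before N6-C8. On the stretch itself, C4-N9 reaches half of its change at 29% of the stretch of the path in which the bonds change, and N6-C8 reaches half of its change at 76% of that stretch.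

Now come back to N6 and C8. 75% into the stretch of the path in which the bonds change, the electronic energy at B3LYP-D3(BJ)/def2-SVP in the gas phase stands at 23.2 kcal/mol below the complex of the two partners; C4-N9 is 1.38 Å long (bond order 1.19), N6-C8 is 2.00 Å long (0.59). The point at 75% of that stretch is not the path's end: its energy stands 53.0 kcal/mol above the minimum at the product end of the path. This step comes with a reaction energy of -76.2 kcal/mol in electronic energy between the minima at the two ends of the path at B3LYP-D3(BJ)/def2-SVP in the gas phase.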